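`O=C(c1ccccc1)[CH2:5][CH2:2][O:7][CH:6]=[O:3]>>[OH:3][CH:6]=[O:7].O=C(c1ccccc1)[CH:5]=[CH2:2]`

`C[CH2:5][CH2:2][O:7][CH:6]=[O:3]>>C[CH:5]=[CH2:2].[O:7]=[CH:6][OH:3]`

Taken from left to right as drawn, the one reaction is an ester pyrolysis (syn elimination of an acid from a carboxylic or carbonic ester) and so is the other.

One change separates the two structures: where the propyl member has a methyl group on C5, the 3-oxo-3-phenylpropyl member has a benzoyl group, a ketone carbonyl carbon bearing a phenyl ring. On the left-hand side, each member is a single formate ester in which O7 links C2 to C6, C6 carries the double bond to O3, and C5 carries H5. On the right-hand side, each member is two molecules: formic acid, common to both, and an alkene, which is propene in the propyl member and phenyl vinyl ketone in the 3-oxo-3-phenylpropyl member. The bond changes are the same in both reactions. The right-hand side has the new bond H5-O3, and H5-C5 and C2-O7 are gone. C5-C2 rises to a double bond, O7-C6 rises to a double bond, and C6-O3 drops to a single bond. The changed group stands directly on C5, one of the atoms whose bonds change, on both sides: beside H5 and C2 on the left, and on the double bond C5-C2 on the right. In the 3-oxo-3-phenylpropyl member, the phenyl ring lies one atom beyond C5, on the carbonyl carbon.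

For both members the reaction energy is taken between the separate, relaxed molecules of the two sides, right-hand side less left-hand side; lower means further towards the negative; at 1.0 kcal/mol or less apart, two reaction energies are too close to call; the four reaction energies are electronic energies, computed for the gas phase; reactants and products keep the structures optimised at B3LYP-D3(BJ)/def2-SVP, at whichever level their energy is computed.

At M06-2X/def2-TZVP the 3-oxo-3-phenylpropyl member shows a reaction energy of 19.5 kcal/mol, the propyl member one of 18.1 kcal/mol: a difference of 1.4 kcal/mol, and the propyl member lies lower.

The reaction energies at ωB97M-V/def2-TZVP are 18.6 kcal/mol (the 3-oxo-3-phenylpropyl member) and 17.3 kcal/mol (the propyl member); the two differ by 1.3 kcal/mol, with the propyl member the lower.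

Subtracting the 3-oxo-3-phenylpropyl member's reaction energy from the propyl member's gives the energy of a formal exchange: the propyl member's reaction forwards, the 3-oxo-3-phenylpropyl member's backwards.

Putting ωB97M-V/def2-TZVP in place of M06-2X/def2-TZVP shifts the 3-oxo-3-phenylpropyl member's reaction energy by -0.9 kcal/mol and the propyl member's by -0.8 kcal/mol; the difference was -1.4 kcal/mol and becomes -1.3 kcal/mol: a change of 0.1 kcal/mol.

In this class, where 153 pairs of 163 reactions are counted, the median sizes are 0.3 kcal/mol for the shift of a reaction energy and 0.2 kcal/mol for the change of a difference; in eight pairs out of ten the change stays at 0.6 kcal/mol or less; for the 79 pairs that can be ranked at M06-2X/def2-TZVP, the ranking at ωB97M-V/def2-TZVP is the same in 71, reversed in none and too close to call in 8; this pair was itself counted.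

For one more pair from the class, the difference at M06-2X/def2-TZVP serves as the estimate at ωB97M-V/def2-TZVP, to within 0.6 kcal/mol eight times out of ten; of the 79 ranked pairs the ranking survives in 71; for a single reaction energy the median shift is 0.3 kcal/mol, above the difference's 0.2 kcal/mol yet under two times that; the counts compare one setting with the other and give no verdict on either level.

In this pair the difference changes by 0.1 kcal/mol, within the rule's 0.6 kcal/mol; the ranking is the same both times: the propyl member lies lower at M06-2X/def2-TZVP and at ωB97M-V/def2-TZVP.

How often such an estimate holds was counted on some computed cases of the class; for further cases it may hold less often.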